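`CC(C)(C)[C:9]1=[CH:11][C@:2]2(C)[N:7]=[N:6][C@H:10]1[N:3]=[N:8]2`

Two bonds have to break, C2-N8 and N3-C10, in `CC(C)(C)[C:9]1=[CH:11][C@:2]2(C)[N:7]=[N:6][C@H:10]1[N:3]=[N:8]2>>CC(C)(C)[c:9]1[cH:10][n:6][n:7][c:2](C)[cH:11]1.[N:3]#[N:8]`. No new link appears between atoms that start apart. Walking round the reactant: C2 carries the methyl group, C10 carries a hydrogen, and these two atoms are the bridgeheads. Three bridges join them. One is N7 and N6, double-bonded to each other. One is N8 and N3, also double-bonded. The third is C11 and C9, double-bonded as well, with the tert-butyl group on C9. Cut C2-N8 and N3-C10 and the N8-N3 bridge leaves as `N#N`, drawn with a triple bond. What remains is `C[c:2]1[cH:11][c:9](C(C)(C)C)[cH:10][n:6][n:7]1`, the six-membered ring of C2, N7, N6, C10, C9 and C11. In that ring C2-N7, C2-C11, C10-N6 and C10-C9 gain double-bond character, while N6-N7 and C9-C11 each go from a drawn double bond to a bond of the new ring.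

As drawn, from left to right, this step is a retro-Diels-Alder loss of dinitrogen from the bicyclic adduct of an azine and an alkyne.

Note to self: one saddle point can carry several correct barriers. So what is open? How high is the saddle point? From which starting point is that height counted? How far does the number move when the functional changes on the same geometries, and how far when a continuum solvent comes in? Where does the step end in energy?

Convention first: what follows is electronic energy at ωB97M-V/def2-TZVP on geometries from B3LYP-D3(BJ)/def2-SVP in the gas phase wherever nothing else is named, with each barrier counted from the reactant at its lowest located minimum. The bicyclic reactant faces a 2.3 kcal/mol barrier in electronic energy above the reactant at its lowest located minimum at ωB97M-V/def2-TZVP//B3LYP-D3(BJ)/def2-SVP in the gas phase.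

Now the starting point. Only one molecule goes in here, so there is one partner to count from. The path itself also has a minimum at its reactant end, a starting point of its own. Counted that way, the step has a 2.3 kcal/mol barrier in electronic energy above the minimum at the reactant end of the path at ωB97M-V/def2-TZVP//B3LYP-D3(BJ)/def2-SVP in the gas phase.

Next, the functionals, side by side: on the geometries optimised at B3LYP-D3(BJ)/def2-SVP, the saddle point's and those of the minima on both sides, the barrier in electronic energy above the reactant at its lowest located minimum in the gas phase comes to 1.4 kcal/mol at B3LYP-D3(BJ)/def2-SVP, 1.3 kcal/mol at B3LYP-D3(BJ)/6-31G(d), 1.9 kcal/mol at M06-2X/def2-TZVP, 2.9 kcal/mol at ωB97X-D/def2-SVP and 2.3 kcal/mol at ωB97M-V/def2-TZVP. Now each one against the level of the geometries themselves. Here, in electronic energy in the gas phase, the change from B3LYP-D3(BJ)/def2-SVP to B3LYP-D3(BJ)/6-31G(d)//B3LYP-D3(BJ)/def2-SVP moves the barrier, counted from the reactant at its lowest located minimum, by 0.1 kcal/mol, which counts as about the same. Next, in electronic energy in the gas phase, the change from B3LYP-D3(BJ)/def2-SVP to M06-2X/def2-TZVP//B3LYP-D3(BJ)/def2-SVP moves the barrier, counted from the reactant at its lowest located minimum, by 0.5 kcal/mol, which counts as about the same. Then, in electronic energy in the gas phase, the change from B3LYP-D3(BJ)/def2-SVP to ωB97X-D/def2-SVP//B3LYP-D3(BJ)/def2-SVP raises the barrier, counted from the reactant at its lowest located minimum, by 1.5 kcal/mol.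

Solvent comes last, two models for each of two solvents. For the first solvent, going from the gas phase to a conductor-like polarizable continuum model of acetonitrile at B3LYP-D3(BJ)/def2-SVP, in electronic energy, moves the barrier, counted from the reactant at its lowest located minimum, by 0.1 kcal/mol, which counts as about the same. With the second model, going from the gas phase to the SMD (solvation model based on density) continuum model of acetonitrile at B3LYP-D3(BJ)/def2-SVP, in electronic energy, moves the barrier, counted from the reactant at its lowest located minimum, by 0.2 kcal/mol, which counts as about the same. For the other solvent, going from the gas phase to a conductor-like polarizable continuum model of toluene at B3LYP-D3(BJ)/def2-SVP, in electronic energy, moves the barrier, counted from the reactant at its lowest located minimum, by 0.1 kcal/mol, which counts as about the same. With its second model, going from the gas phase to the SMD (solvation model based on density) continuum model of toluene at B3LYP-D3(BJ)/def2-SVP, in electronic energy, moves the barrier, counted from the reactant at its lowest located minimum, by 0.1 kcal/mol, which counts as about the same.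

That leaves the end of the path, with the ring and the dinitrogen formed.

The step shows a reaction energy of -61.0 kcal/mol in electronic energy between the minima at the two ends of the path at B3LYP-D3(BJ)/def2-SVP in the gas phase. The path has a reaction energy of -61.9 kcal/mol in electronic energy between the minima at the two ends of the path at ωB97M-V/def2-TZVP//B3LYP-D3(BJ)/def2-SVP in the gas phase.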